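`n1n[n:1][n:9]([c:5]1-[c:10]1ccc(OC)cc1)-[c:3]1[cH:7]c(OC)c(OC)c([c:2]1[OH:6])OC`

The part that moves is the bond N9-C3, the link between a tetrazole ring and a benzene ring that carries a hydroxy group and three methoxy groups: `n1n[n:1][n:9]([c:5]1-[c:10]1ccc(OC)cc1)-[c:3]1[cH:7]c(OC)c(OC)c([c:2]1[OH:6])OC`. No bond forms or breaks: this is a rotation around the bond between two aromatic rings, by way of the flat form. Next to the axis, C2 bears a hydroxy group, C7 bears a hydrogen, C5 bears an aryl ring and N1 is bare. Who has to pass whom? In the flat form C5 lines up with C7, and N1 with C2. OrbMol v2 (a neural network potential) yielded geometries and energies.

A forecaster saw only this drawing and reasoned as follows. The forecaster judged that in the flat form the hydroxyl hydrogen H6 was to point at the bare N1, closing a six-membered ring held by a hydrogen bond that ought to survive and even tighten as the rings came level. The only real penalty was seen in H7 pressing against C5 and its methoxyphenyl group, and that aryl ring was thought likely to turn almost perpendicular to the tetrazole, offering H7 its face instead of its edge. The wide exterior angles of the five-membered ring were taken to splay the groups apart and soften the clash, with conjugation between the rings helping a little. For the starting form the forecaster pictured a twisted but not perpendicular geometry, the aryl clash opening the angle while the hydrogen bond and conjugation pulled it back, to a value below that of a similar compound lacking the hydroxyl. The barrier was judged small, since the flat form paid only some steric strain, partly repaid by a stronger hydrogen bond. The neighbouring methoxy group was thought to buttress H7 slightly without mattering much.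

Now you can follow the calculated path from end to end. The twist of one ring against the other goes from about 45° in the form it leaves to 1° in the transition structure and to about 45° in the form it reaches. The torsion C5-N9-C3-C2 is 179° at the saddle point. At the saddle point N9-C3 reads 1.44 Å; it is 1.43 Å in the form it leaves and 1.43 Å in the form it reaches. Where do the passing atoms meet? At the transition state, where C5 meets C7, C10···H7 is down to 2.28 Å. At the transition state, where N1 meets C2, N1···H6 is down to 1.78 Å. Does anything else move? C10-C5 turns as well on the way. C2-O6 turns as well on the way.

What does the passage cost you? Gas-phase electronic energy is meant, measured from the starting form, unless noted. The passage demands a climb of 3.6 kcal/mol in electronic energy to the saddle point and 4.4 kcal/mol as the free energy of activation at 298 K (low modes after Grimme). The path began from a single initial conformer. And how do the two ends compare? End minus start comes to 0.1 kcal/mol in electronic energy, and the two count as level. In free energy at 298 K the end lies at 0.0 kcal/mol against the start. The potential was built to copy ωB97M-V/def2-TZVPD. How did the forecast fare? For the barrier in electronic energy the forecast was 3.0 kcal/mol, 0.6 kcal/mol too low. The forecast of 42° for the twist at the start was about 3° too narrow. Only this passage was computed, not the one that brings C5 past C2.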